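The 4-chlorophenyl member: `C[N:1]=[N+:3]=[N-:9].Clc1ccc([C:2]#[CH:5])cc1>>C[n:1]1[n:3][n:9][c:2](-c2ccc(Cl)cc2)[cH:5]1`

The oxazol-2-yl member: `C[N:1]=[N+:3]=[N-:9].c1coc([C:2]#[CH:5])n1>>C[n:1]1[n:3][n:9][c:2](-c2ncco2)[cH:5]1`

Each of the two reactions drawn here, read from left to right, is a 1,3-dipolar cycloaddition of an azide to an alkyne.

A single group separates the two reactions: the substituent on C2 of the alkyne. In the 4-chlorophenyl member C2 bears a benzene ring with a chlorine atom on the ring carbon para to the alkyne; in the oxazol-2-yl member it bears a five-membered ring holding one oxygen and one nitrogen atom, joined through the ring carbon that lies between those two heteroatoms. The rest of the drawing is common to both members. The partner is methyl azide, a chain N1-N3-N9 with the methyl group on N1, a formal positive charge on N3 and a formal negative charge on N9. The alkyne is terminal: C5 carries the hydrogen atom, and C5-C2 is the triple bond. Two bonds form, N1-C5 and N9-C2, and no bond breaks. The changed group stands directly on C2, an atom that gains a bond, and next to C5, the other alkyne carbon. Each product is a triazole, a five-membered ring of N1, N3, N9, C2 and C5, with the methyl group on N1, the hydrogen atom on C5 and the varied group on C2.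

A gap is called only where it is larger than 1.0 kcal/mol; both members' barriers are counted from the separated molecules; one set of geometries, from the gas phase, serves both media; the numbers compared are electronic energies at B3LYP-D3(BJ)/def2-SVP.

The 4-chlorophenyl member's barrier stands at 14.8 kcal/mol and the oxazol-2-yl member's at 13.6 kcal/mol in the gas phase: the two lie 1.2 kcal/mol apart, and the oxazol-2-yl member has the lower barrier.

In a conductor-like polarizable continuum model of toluene the barrier is 15.7 kcal/mol for the 4-chlorophenyl member and 14.0 kcal/mol for the oxazol-2-yl member: the two lie 1.7 kcal/mol apart, and the oxazol-2-yl member has the lower barrier.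

The change from the gas phase to the conductor-like model of toluene moves the 4-chlorophenyl member's barrier by +0.9 kcal/mol and the oxazol-2-yl member's by +0.4 kcal/mol; the gap between the two, counted as the oxazol-2-yl member's barrier less the 4-chlorophenyl member's, changes from -1.2 kcal/mol to -1.7 kcal/mol, by 0.5 kcal/mol.

Among 420 counted pairs that 327 reactions of the class form, by size, the median move is 1.2 kcal/mol for a barrier and 0.2 kcal/mol for a gap, and eight gaps of ten move by 0.5 kcal/mol or less; counted over the 226 pairs whose gap is called in the gas phase: the same order in the conductor-like model of toluene in 201, the other order in none, too close to call in 25; this pair is one of those counted.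

Turning to a further pair of the class, what the gap is in the gas phase serves as the estimate in the conductor-like model of toluene, and eight of ten stay within 0.5 kcal/mol of that; a single barrier is another matter: its median move, 1.2 kcal/mol, is at least twice the gap's, 0.2 kcal/mol; none of these numbers says how accurate the continuum model is.

The gap of this pair moves by 0.5 kcal/mol, which lies within the 0.5 kcal/mol that covers eight cases of ten; the order of the two holds, with the oxazol-2-yl member the lower in the gas phase as in the conductor-like model of toluene.

How often such an estimate holds was counted on some computed cases of the class; for further cases it may hold less often.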